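How high is the barrier for `CC/[C:1](=[CH:6]/[O:7][C:4](C)=O)[C:3](C)=[O:2]>>CC/[C:1]([CH:6]=[O:7])=[C:3](\C)[O:2][C:4](C)=O`, and what does its transition state look like?

Faced with these structures, the forecaster thought that O2 would swing a lone pair onto C4 and that O7-C4 would stretch meanwhile. Let us keep that thought in hand and read the drawing with care. As drawn, from left to right, this step is a 1,5-shift of an acyl group between the two oxygens of an enol ester of a 1,3-dicarbonyl compound.

In the reactant, C4 is the carbonyl carbon of the acetyl group and is bonded to O7. O7 sits on C6, C6 is double-bonded to C1, and C1 carries C3, which bears O2 as a ketone oxygen. Going across to the product, O2-C4 forms and O7-C4 breaks. Along the chain, O2-C3 drops to a single bond, C3-C1 rises to a double bond, C1-C6 drops to a single bond and C6-O7 rises to a double bond.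

Now back to the forecaster, who had only this drawing to go on. The forecaster pictured a cyclic transition state running through O2, C3, C1, C6, O7 and C4, with electron density shifting around that loop. The forecaster reasoned that each side would pair a free carbonyl with an enol ester. It concluded that the two sides would lie close in energy and that the transition state would therefore be central. For the barrier, the forecaster argued that a neutral carbonyl oxygen would have to attack an ester carbonyl with no catalyst to help. It expected the cyclic geometry to cost the chain some of its conjugation. The forecaster concluded that these costs would push the barrier up. At C4, it expected both partial bonds to be stretched, with O7-C4 slightly the shorter because the ester group would resist losing it.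

We can now turn to the calculation, and here the level is B3LYP-D3(BJ)/def2-SVP in the gas phase, energies are told in electronic energy and a barrier is measured from the reactant at its lowest located minimum, save where something else is named. Across the step as a whole the calculation finds a reaction energy that comes to 4.5 kcal/mol between the reactant and the product, each at its lowest located minimum, in electronic energy at B3LYP-D3(BJ)/def2-SVP in the gas phase. Between the two ends lies the saddle point, and the path over it has a 17.6 kcal/mol barrier above the reactant at its lowest located minimum, in electronic energy at B3LYP-D3(BJ)/def2-SVP in the gas phase. The blind forecast of 38.0 kcal/mol for the barrier in electronic energy above the reactant at its lowest located minimum at B3LYP-D3(BJ)/def2-SVP in the gas phase was 20.4 kcal/mol too high.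

Take the lengths at C4 one bond at a time. The new bond gives O2-C4 measuring 1.38 Å at the product end of the path, and the saddle point holds O2-C4 measuring 1.74 Å at the transition state. The forecast of 1.95 Å for O2-C4 was 0.21 Å too long. The bond that breaks starts out as O7-C4 measuring 1.39 Å at the reactant end of the path, and the optimised saddle point has O7-C4 measuring 1.75 Å at the transition state. The forecast of 1.90 Å for O7-C4 was 0.15 Å too long, which counts as a hit. Seen from C4 itself, O2-C4 at the transition state, 1.74 Å, and O7-C4, 1.75 Å, are about the same.

Lengths are one way to read a structure, and bond orders and charges are another. For those, the charges are IAO charges and the bond orders are of Wiberg's kind, in the IAO basis. The saddle point has O2-C4 with a bond order of 0.48 at the transition state and O7-C4 with a bond order of 0.46. Along the carbon chain it shows C3-C1 with a bond order of 1.31 and C1-C6 with a bond order of 1.38. The two carbon-oxygen bonds of the chain stand at C6-O7 with a bond order of 1.43 and O2-C3 with a bond order of 1.41.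

Each charge is best read beside the same atom's charge in the reactant. The oxygen O2 has a charge of -0.42 e on O2 at the reactant end of the path, beside a charge of -0.38 e on O2 at the transition state. The oxygen O7 has a charge of -0.33 e on O7 at the reactant end of the path, beside a charge of -0.38 e on O7 at the transition state. The acetyl carbon has a charge of 0.55 e on C4 at the reactant end of the path, beside a charge of 0.55 e on C4 at the transition state.

That leaves your second question, the look of the transition state. O2-C4 has made 47% of its change in bond order, and O7-C4 has made 53% of its change in bond order. The two forming and breaking bonds have made 50% of their change in bond order on average, with a synchronicity of 0.94 at the transition state. Along the path the bonds change in one stage. The blind forecast that the transition state would be central holds: the transition state is central.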